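`[Cl:2][C:9][Cl:4].O=C1CCC[CH:3]=[C:7]1Cl`

Bonds to make: C9-C3 and C9-C7, in this reaction: `[Cl:2][C:9][Cl:4].O=C1CCC[CH:3]=[C:7]1Cl>>O=C1CCC[C@@H:3]2[C@@:9]([Cl:2])([Cl:4])[C@:7]12Cl`. As drawn, from left to right, this step is an addition of a singlet carbene to an alkene (cyclopropanation). Notes to self: nothing breaks as drawn, and C3-C7, the double bond of the ring, drops to a single bond in the product. On the left, the carbene carbon C9 carries Cl2 and Cl4 and has no other neighbour, which gives it two bonds and no formal charge. The other reactant is a cyclic enone, a six-membered ring with a ketone in it. In that ring, C7 carries a chlorine and stands next to the carbonyl carbon, while C3 carries one hydrogen and stands next to a methylene group. On the right there is one molecule with two rings, the six-membered ring and a three-membered ring fused to it. C3, C7 and C9 are the corners of the new ring, and C3-C7 is the edge that both rings share. C9 has four bonds now, to C3, C7, Cl2 and Cl4. C7 is bonded to C3, C9, its chlorine and the carbonyl carbon, and it bears no hydrogen. The product is drawn with stereo marks at C3, C7 and C9. Reaction energies are differences between the separate, relaxed molecules of the two sides; both levels are run on one set of geometries, from B3LYP-D3(BJ)/def2-SVP; the comparison is of electronic energies in the gas phase. For this step the calculation gives a reaction energy of -61.5 kcal/mol at B3LYP-D3(BJ)/def2-SVP and of -51.9 kcal/mol at B3LYP-D3(BJ)/def2-TZVP; the shift is +9.6 kcal/mol. In this class, with 134 steps counted, the same change of level shifts the reaction energy by +9.4 kcal/mol in the median, by +8.7 kcal/mol to +10.1 kcal/mol in eight of ten; among those counted, this step lies inside that span. On a further step of the class, its reaction energy at B3LYP-D3(BJ)/def2-SVP plus 9.4 kcal/mol stands for the one at B3LYP-D3(BJ)/def2-TZVP, give or take 0.7 kcal/mol, as far as that span reaches from the median; such a margin covers the move from one level to the other and says nothing of the error left at the second. For this step the rule yields -61.5 kcal/mol plus 9.4 kcal/mol, that is -52.1 kcal/mol; the value computed at B3LYP-D3(BJ)/def2-TZVP is -51.9 kcal/mol, a gap of 0.2 kcal/mol, inside the margin.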